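Notes on this one. The forecaster could see the structures, the bonds that change, the level of theory, the medium and what was asked. It could see no energy and no distance from the calculation. This is what it had in front of it: `CO[C:7]1=[C:6](C)[C@@:2]2(F)[C:11](=O)[O:10][C@@H:8]1[CH:9]=[CH:1]2>>O=[C:11]=[O:10].CO[c:7]1[cH:8][cH:9][cH:1][c:2](F)[c:6]1C`

The step drawn here, read from left to right, is a retro-Diels-Alder loss of carbon dioxide from the bicyclic adduct of a 2-pyrone and an alkyne.

Reading the drawing, the carbon ring runs C1, C9, C8, C7, C6, C2, with double bonds drawn at C1-C9 and C6-C7. C7 bears the methoxy group, C6 a methyl group and C2 the fluorine. C2 and C8 are bridged by two atoms: C11, the carbonyl carbon, is bonded to C2, and O10 links C11 to C8. Two bonds break, C2-C11 and C8-O10. C11 leaves with O10 as carbon dioxide, and the six ring carbons end up in a benzene ring.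

Now the forecaster's line of thought. It reasoned that the gain of a benzene ring and the release of a small, very stable gas should give the step a huge driving force. The forecaster judged that the extrusion should be facile with the ring set up this way, and it guessed a figure for the barrier.

Next, the two breaking bonds. The forecaster expected them to break out of step. It reasoned that C8-O10 would be the weaker and more polarizable bond, and that positive character at C8 would spread into the methoxy-bearing C7 and across the diene toward C9 and C1, though it was mistaken about C7 and C9, since resonance carries such a charge only to C6 and C1. It thought that C2-C11 would be the stronger bond and that the fluorine on C2 would give poor support to cationic character, so it expected this bond to lag. It guessed a length for each bond at the transition state, with C8-O10 stretched farther than C2-C11. The forecaster concluded that such a strongly exothermic step should have an early transition state that would resemble the reactant.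

On to the calculation, energies to begin with. The setting, unless another is named: electronic energy, PBE0-D3(BJ)/def2-TZVP//B3LYP-D3(BJ)/def2-SVP, the gas phase, with a barrier measured from the minimum at the reactant end of the path. For the overall step the calculation places a reaction energy that comes to -53.9 kcal/mol in electronic energy between the minima at the two ends of the path at PBE0-D3(BJ)/def2-TZVP//B3LYP-D3(BJ)/def2-SVP in the gas phase. Over the saddle point it gives a barrier that comes to 15.9 kcal/mol in electronic energy above the minimum at the reactant end of the path at PBE0-D3(BJ)/def2-TZVP//B3LYP-D3(BJ)/def2-SVP in the gas phase. The blind forecast of 23.0 kcal/mol for the barrier in electronic energy above the minimum at the reactant end of the path at PBE0-D3(BJ)/def2-TZVP//B3LYP-D3(BJ)/def2-SVP in the gas phase came out 7.1 kcal/mol too high.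

Then the geometry, one bond at a time. The optimised structures have a C2-C11 distance of 1.56 Å at the reactant end of the path and a C2-C11 distance of 1.74 Å at the transition state. The forecast of 1.95 Å for C2-C11 came out 0.21 Å too long. Turning to the carbon-oxygen bond, the same structures have a C8-O10 distance of 1.47 Å at the reactant end of the path and a C8-O10 distance of 1.89 Å at the transition state. The forecast of 2.15 Å for C8-O10 came out 0.26 Å too long.

What remains is the look of the saddle point. The charges are IAO charges and the bond orders are of Wiberg's kind, in the IAO basis, at B3LYP-D3(BJ)/def2-SVP. The saddle point carries a single imaginary frequency of 599i cm-1. Of the stretching of the two breaking bonds in the imaginary mode, C2-C11 makes up 41%. The path has a single stage. Around the ring, the computed structure has a bond order of 1.73 for C1-C9 at the transition state and a bond order of 1.57 for C6-C7. O10 carries a charge of -0.34 e on O10 at the reactant end of the path and a charge of -0.40 e on O10 at the transition state. In the bridge, the bond order of C2-C11 at the transition state, 0.65, is larger than that of C8-O10, 0.47. C2-C11 stands at 26% of its change in bond order at the transition state, and C8-O10 stands at 47% of its change in bond order. The two breaking bonds have made 36% of their change in bond order on average. The blind forecast that the transition state would be early holds: the saddle point is early.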